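Notes to self on one rearrangement step. What the forecaster could see: the two structures, the bonds that change, the level and the medium. What it could not see: any number of the calculation.

The step as drawn: `C[C:2](O)([C:5]#[N:3])[NH2:9]>>C[C:2]1(O)[N:3]=[C:5]1[NH2:9]`. Reading the left side, C2 carries a methyl group, a hydroxyl group, the amino nitrogen N9 and the cyano carbon C5, with C5 triply bonded to N3. Reading the right side, C2 keeps its methyl and hydroxyl groups, while C2, N3 and C5 make a three-membered ring. The amino nitrogen N9 now stands on C5, and C5-N3 is drawn as a double bond inside that ring. So C2-N9 breaks, N9-C5 forms and C2-N3 forms. The amino group has moved from C2 to the cyano carbon, and the cyano nitrogen has closed onto C2.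

The forecaster reasoned that a strong single bond to a saturated carbon would have to break at C2-N9. The cyano group should have to bend strongly from linearity so that C5 and N3 could both take part. The forecaster judged the tight ring with a double bond inside it to be costly as well. Some help should come from the hydroxyl and methyl groups on C2 and from the amino group arriving at C5, but the forecaster judged that help to be partial. Because the product should be much less stable than the reactant, the transition state should look like the product. It should have C2-N9 largely broken, N9-C5 largely formed and the ring nearly closed. The migrating nitrogen should stand closer to C5 than to C2, and the forecaster judged the transition state to be late.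

Now the calculation. The level is ωB97M-V/def2-TZVP//B3LYP-D3(BJ)/def2-SVP in the gas phase and the energies are given in electronic energy, unless something else is named; a barrier is counted from the minimum at the reactant end of the path. For the overall change there is a reaction energy in electronic energy between the minima at the two ends of the path at ωB97M-V/def2-TZVP//B3LYP-D3(BJ)/def2-SVP in the gas phase that comes to 22.6 kcal/mol. As for the climb, the calculation gives a barrier of 75.2 kcal/mol in electronic energy above the minimum at the reactant end of the path at ωB97M-V/def2-TZVP//B3LYP-D3(BJ)/def2-SVP in the gas phase. The blind forecast of 62.0 kcal/mol for the barrier in electronic energy above the minimum at the reactant end of the path at ωB97M-V/def2-TZVP//B3LYP-D3(BJ)/def2-SVP in the gas phase lies 13.2 kcal/mol under the calculated value.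

Then the geometry, one bond at a time. Start with the new bond at the cyano carbon, where the path ends with N9-C5 measuring 1.34 Å at the product end of the path. The optimised saddle point has N9-C5 measuring 1.58 Å at the transition state. The forecast of 1.55 Å for N9-C5 is 0.03 Å shorter than the calculated value and counts as a hit. For the bond from C2 to the amino nitrogen, the path opens with C2-N9 measuring 1.44 Å at the reactant end of the path. Then comes C2-N9 measuring 2.03 Å at the transition state. The forecast of 1.95 Å for C2-N9 is 0.08 Å shorter than the calculated value and counts as a hit. The ring closure onto the cyano nitrogen has C2-N3 measuring 2.51 Å, and it finishes with C2-N3 measuring 1.49 Å at the product end of the path.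

Lengths alone leave out the electrons, so on to bonding. By bond order is meant the Wiberg bond order in the IAO basis, by charge the IAO charge, at B3LYP-D3(BJ)/def2-SVP. The saddle point carries a bond order of 0.69 for N9-C5 at the transition state, a bond order of 0.40 for C2-N9 and a bond order of 0.09 for C2-N3. The cyano unit shows a bond order of 2.26 for C5-N3. The cyano nitrogen opens with -0.22 e on N3 at the reactant end of the path and reaches -0.49 e on N3 at the transition state.

How far has each bond come? For the new bond at the cyano carbon, N9-C5 stands at 56% of its change in bond order. Turning to the bond from C2 to the amino nitrogen, C2-N9 stands at 63% of its change in bond order. And for the ring closure, C2-N3 stands at 8% of its change in bond order. The ring, forecast to be nearly closed at the transition state, is much more open than that. As for the sequence, along the path C2-N3 lags behind N9-C5, and along the path C2-N9 changes before C2-N3. Along the path the bonds change in one stage.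

That leaves the overall position of the saddle point on the path. The three forming and breaking bonds have made 42% of their change in bond order on average at the transition state, with a synchronicity of 0.60 at the transition state. The blind forecast that the transition state would be late does not hold: this is a central transition state.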